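What do you notice first in these two structures? The forecaster pictured one concerted motion, in which a weak oxygen-nitrogen bond would add across a carbon-carbon double bond. Partner A is `C[CH:6]=[C:9]=O`, which bears C6 and C9, and partner B is `O=[N:3][O:1]O`, which bears O1 and N3. Read off what has to change: C6-N3 and C9-O1 form, O1-N3 breaks, and C6-C9 drops to a single bond. The reacting atoms make a ring of four atoms at the transition state.

Which new bond would lead? The forecaster reasoned that the central carbon C9 would be the electrophilic site, and that O1 should engage it most strongly. N3 was expected to follow onto C6. What about the energy? The forecaster argued that the O1-N3 bond would be very weak and easy to stretch, while the new bonds to carbon would be strong. It concluded that the reaction should release a great deal of energy and that the transition state should lie early. The forming bonds were expected to be still long at that point. The forecaster expected C9-O1 to be shorter than C6-N3 there. It guessed a definite figure for each of these two distances and for the barrier.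

Now you can turn to the calculation, and you begin with geometry. The optimised saddle point has C9-O1 measuring 1.99 Å at the transition state. The forecast of 1.95 Å for C9-O1 came out 0.04 Å too short, which counts as a hit. For the carbon-nitrogen bond, the same structure shows C6-N3 measuring 2.36 Å, and the forecast of 2.20 Å for C6-N3 came out 0.16 Å too short. Compare the finished bonds: C9-O1 measuring 1.37 Å at the product end of the path and C6-N3 measuring 1.49 Å. What of the bond that breaks? In the calculation it goes from O1-N3 measuring 1.47 Å at the reactant end of the path to O1-N3 measuring 1.92 Å at the transition state.

Lengths alone do not tell you how far each bond has come, so you need one more convention. By bond order is meant the Wiberg bond order in the IAO basis, by charge the IAO charge, at B3LYP-D3(BJ)/def2-SVP. The saddle point carries a bond order of 0.26 for C6-N3 at the transition state, a bond order of 0.28 for C9-O1 and a bond order of 0.45 for O1-N3. You also find a bond order of 1.44 for C6-C9. As fractions of the way, C6-N3 has covered 26% of the way to its product bond order, and C9-O1 has covered 27% of the way to its product bond order. O1-N3 has covered 52% of the way to its product bond order. The three forming and breaking bonds have made 35% of their change in bond order on average. The blind forecast that the transition state would be early holds: this is an early transition state.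

Which way does charge move? Partner A has given up 0.13 e of charge at the transition state, and partner B has taken up 0.13 e of charge at the transition state. Which orbital pair lies closer? The gap from the HOMO of partner A to the LUMO of partner B at B3LYP-D3(BJ)/def2-SVP, 3.6 eV, is smaller than the gap from the HOMO of partner B to the LUMO of partner A at B3LYP-D3(BJ)/def2-SVP, 6.8 eV.

What does all this cost? From here on you need energies, and the convention is this: what follows is electronic energy at ωB97M-V/def2-TZVP on geometries from B3LYP-D3(BJ)/def2-SVP in the gas phase wherever nothing else is named, with each barrier counted from the complex of the two partners. Take the partners one at a time: the electronic distortion energy of partner B at B3LYP-D3(BJ)/def2-SVP in the gas phase, 20.5 kcal/mol, is larger than that of partner A, 12.7 kcal/mol. The 12.7 kcal/mol of electronic energy to distort partner A, the 20.5 kcal/mol of electronic energy to distort partner B and the electronic interaction energy of -16.2 kcal/mol between them add up to the barrier of 17.0 kcal/mol in electronic energy above the separated molecules at B3LYP-D3(BJ)/def2-SVP in the gas phase. For the whole step, the calculation gives a -32.0 kcal/mol reaction energy in electronic energy between the minima at the two ends of the path at ωB97M-V/def2-TZVP//B3LYP-D3(BJ)/def2-SVP in the gas phase. How high is the barrier, then? The computed answer is a barrier of 28.0 kcal/mol in electronic energy above the complex of the two partners at ωB97M-V/def2-TZVP//B3LYP-D3(BJ)/def2-SVP in the gas phase. The blind forecast of 16.0 kcal/mol for the barrier in electronic energy above the complex of the two partners at ωB97M-V/def2-TZVP//B3LYP-D3(BJ)/def2-SVP in the gas phase came out 12.0 kcal/mol too low.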